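`O=[C:5]1[C@H:8]2[CH:6]=[CH:10][C@@:11](c3ccccc3)([O:4]1)[C:3](Cl)=[CH:9]2`

The reacting atoms sit at the two bridgeheads of a bicyclic skeleton. The bridgehead C11 bears a phenyl group and the ring oxygen O4, and its neighbour C3 bears the chlorine. The other bridgehead, C8, bears one hydrogen and the carbonyl carbon C5. O4 and C5 are bonded to each other, and they form the bridge that spans C11 and C8. The six-membered carbocycle runs through C8, C6, C10, C11, C3 and C9. C8 is joined to C6 and C9, C11 is joined to C10 and C3, and the two double bonds of this ring are C6-C10 and C9-C3.

The step as drawn is `O=[C:5]1[C@H:8]2[CH:6]=[CH:10][C@@:11](c3ccccc3)([O:4]1)[C:3](Cl)=[CH:9]2>>O=[C:5]=[O:4].Cl[c:3]1[c:11](-c2ccccc2)[cH:10][cH:6][cH:8][cH:9]1`.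

As drawn, from left to right, this step is a retro-Diels-Alder loss of carbon dioxide from the bicyclic adduct of a 2-pyrone and an alkyne.

Two bonds break, C8-C5 and C11-O4. The bridge leaves as carbon dioxide, with C5 still joined to O4 and to its carbonyl oxygen, and O4-C5 rises to a double bond. The carbocycle remains as a benzene ring, with the chlorine on C3 and the phenyl group on C11.

What follows is electronic energy at B3LYP-D3(BJ)/def2-SVP in the gas phase wherever nothing else is named, with each barrier counted from the minimum at the reactant end of the path. The bond orders are of Wiberg's kind, in the IAO basis. The atoms to look at are the bridgeheads C8 and C11, with C5 and O4 on the bridge. 3% into the stretch of the path in which the bonds change, the electronic energy at B3LYP-D3(BJ)/def2-SVP in the gas phase stands at 4.8 kcal/mol above the minimum at the reactant end of the path; C8-C5 is 1.56 Å long (bond order 0.88), C11-O4 is 1.59 Å long (0.79).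

Where does the transition state lie? The transition state lies at 34% of the stretch of the path in which the bonds change. Judged by how far the bond changes have come at the transition state, 36% on average (under 40% early, over 60% late), the transition state is early; the per cent of the stretch says where it lies on the way, which is another measure.

How high does the path climb to reach it? The calculation finds a barrier in electronic energy above the minimum at the reactant end of the path at B3LYP-D3(BJ)/def2-SVP in the gas phase that comes to 12.5 kcal/mol. Beside it stands a barrier in electronic energy above the minimum at the reactant end of the path at ωB97M-V/def2-TZVP//B3LYP-D3(BJ)/def2-SVP in the gas phase that comes to 17.4 kcal/mol.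

Do C8-C5 and C11-O4 break together, or one after the other? Along the path C8-C5 lags behind C11-O4. In figures, C11-O4 reaches half of its change at 35% of the stretch of the path in which the bonds change, and C8-C5 reaches half of its change at 54% of that stretch. C11-O4 is further along than C8-C5 at the transition state. Along the path the bonds change in one stage.

Turn then again to C8-C5 and C11-O4, the two bonds that hold the bridge to the carbocycle. 98% into the stretch of the path in which the bonds change, the electronic energy at B3LYP-D3(BJ)/def2-SVP in the gas phase stands at 24.8 kcal/mol below the minimum at the reactant end of the path; C8-C5 is 2.38 Å long (bond order 0.08), C11-O4 is 2.36 Å long (0.02).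

At 98% of that stretch the path is not yet at its end: the energy there lies 30.5 kcal/mol above the minimum at the product end of the path. The calculation gives a reaction energy in electronic energy between the minima at the two ends of the path at B3LYP-D3(BJ)/def2-SVP in the gas phase that comes to -55.3 kcal/mol.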